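Which bonds have to be made and broken in `Clc1cccc([C:10]([CH:8]=[C:2]=[O:6])=[O:7])c1.CO[C:4]#[CH:1]>>CO[c:4]1[o:7][c:10](-c2cccc(Cl)c2)[cH:8][c:2](=[O:6])[cH:1]1`? Two bonds form, O7-C4 and C2-C1, and none breaks outright. The remaining changes are changes of bond order between atoms that stay joined.

What are the molecules? One reactant is the ketene `O=C=CC(=O)c1cccc(Cl)c1`, the other is the alkyne `C#COC`, and the product is `COc1cc(=O)cc(-c2cccc(Cl)c2)o1`. The step drawn here, read from left to right, is a [4+2] cycloaddition of an alpha-oxoketene with an alkyne to a 4H-pyran-4-one.

Which atoms of the ketene take part? Its chain runs O7, C10, C8, C2, with O6 on C2. O7 is the ketone oxygen on C10. C2 is the central carbon of the ketene unit, doubly bonded to both C8 and O6. O7 and C2 are the atoms that take up new bonds.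

And the alkyne? C4 and C1 are joined by the triple bond. C4 carries the methoxy group through its oxygen, and C1 is the terminal carbon, with one hydrogen. O7 goes to C4, the carbon with the methoxy group, and C2 goes to C1, the carbon with the hydrogen.

What sits next to the reacting atoms? C10, the neighbour of O7, bears a phenyl ring with a chlorine atom meta to C10. C8, the neighbour of C2, carries one hydrogen.

What does the new ring look like? The drawn product holds a six-membered ring. Going round it, one meets O7, C10, C8, C2, C1 and C4, and then O7 again. O7, the ketone oxygen of the reactant, is now the ring oxygen. O6 stands outside the ring on C2 as a carbonyl oxygen. The methoxy group stays on C4, and the chlorophenyl ring stays on C10.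

What becomes of the bonds already present, with the ring written in localised form? C10-C8 rises to a double bond. O7-C10 drops to a single bond, and C8-C2 drops to a single bond as well. C4-C1 drops to a double bond. C1 and C4 are neighbours in the alkyne and remain neighbours in the ring.

At B3LYP-D3(BJ)/def2-SVP in the gas phase: electronic energies, counted from the complex of the two partners; a bond's progress is the share made of its change in Wiberg bond order between the path's two ends. The barrier comes to 9.2 kcal/mol, the reaction energy to -67.6 kcal/mol. The saddle point has O7-C4 at 2.66 Å (bond order 0.02) and C2-C1 at 2.11 Å (bond order 0.30). At the saddle point the two forming bonds have come 15% of their way on the mean; its class, 102 steps computed alike, has a median of 24%, with eight of ten from 15% to 27%: this step lies at the lower edge of that span, within a point of its end. Cut in two at their median reaction energy, -58.8 kcal/mol, these steps part so: the more downhill half has its saddle points at a median of 21%, the other half at 26%: in this class the bonds have come less far at the saddle points of the more downhill steps; this step is of the more downhill half. Three classes computed alike, in the order of their median reaction energies, each with that median and with the median of how far the bonds have come at its saddle points: this step's class, 102 steps: -58.8 kcal/mol, 24%; a transfer of two hydrogens from an amine borane to an imine, 53 steps: -19.8 kcal/mol, 38%; a retro-hetero-Diels-Alder loss of carbon dioxide from a 3,6-dihydro-2-pyranone to a diene, 482 steps: -0.4 kcal/mol, 53%. Over the steps of this step's class the bond in O7-C4's place is the further along at the saddle point in 0 of every 100, the one in C2-C1's place in 81; in 19 the two are level or no call can be made; in this step C2-C1 is the further along. In this step's class the bonds have come within 9 points of the class's median in eight of ten or more of the steps: so much to allow for on a next step of the class; less far the more downhill that next step is.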